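`C[N+:6](=[CH2:9])[N-:4]C(=O)C(F)(F)F.C/[CH:7]=[CH:2]\C=O>>C[N:6]1[CH2:9][C@@H:7](C)[C@@H:2](C=O)[N:4]1C(=O)C(F)(F)F`

`C[N+:6](=[CH2:9])[N-:4]C(=O)C(F)(F)F.C/[CH:7]=[CH:2]\[N+](=O)[O-]>>C[N:6]1[CH2:9][C@@H:7](C)[C@@H:2]([N+](=O)[O-])[N:4]1C(=O)C(F)(F)F`

Read from left to right, both reactions drawn here are of one class: each is a 1,3-dipolar cycloaddition of an azomethine imine to an alkene.

The single change between the two drawings is the group on C2: the formyl member has a formyl group there, the nitro member a nitro group. The azomethine imine is the same molecule in both. N6 carries the positive formal charge, a methyl group and a double bond to the methylene end, C9; N4, bonded to N6, carries the negative formal charge and a trifluoroacetyl group. The alkene has its double bond between C7 and C2, with a methyl group on C7, drawn cis to the changed group. In both members, C9-C7 and N4-C2 are the two bonds that form, and no bond breaks as drawn; C9-N6 drops to a single bond, and C7-C2 drops to a single bond. That puts the changed group directly on an atom that gains a bond, and its own bonds are drawn alike on both sides. Each product is a five-membered ring of N6, C9, C7, C2 and N4, a pyrazolidine with no formal charge left on N6 or N4. The ring keeps the methyl group on N6, the trifluoroacetyl group on N4, the methyl group on C7 and the member's own group on C2, and C7 and C2 are drawn as stereocentres.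

A gap is called only where it is larger than 1.0 kcal/mol; the zero of both barriers is the separated molecules; no structure is optimised anew for the other kind of energy: geometries and harmonic frequencies are those of B3LYP-D3(BJ)/def2-SVP; all barriers here come from one level, B3LYP-D3(BJ)/def2-SVP, in the gas phase; the zero-point-corrected energy is the electronic energy plus the zero-point energy of the harmonic vibrations.

In electronic energy the calculation gives 4.0 kcal/mol for the formyl member and 5.4 kcal/mol for the nitro member: the formyl member has the lower barrier, by 1.4 kcal/mol.

The barriers in the zero-point-corrected energy are 5.6 kcal/mol for the formyl member and 6.9 kcal/mol for the nitro member, a gap of 1.3 kcal/mol with the formyl member as the lower.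

The change from electronic energy to the zero-point-corrected energy moves the formyl member's barrier by +1.6 kcal/mol and the nitro member's by +1.5 kcal/mol; the gap, the nitro member's barrier less the formyl member's, goes from +1.4 kcal/mol to +1.3 kcal/mol: a move of 0.1 kcal/mol.

Over 66 counted pairs, made of 96 reactions of this class, the sizes of the moves have these medians: 1.6 kcal/mol for a barrier, 0.2 kcal/mol for a gap; for eight of ten gaps the move is 0.4 kcal/mol or less; among the 42 pairs with a called gap in electronic energy the order is the same in the zero-point-corrected energy for 42, the other way round for none and too close to call for none; this pair is one of those counted.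

Where a further pair of the class comes in, what the gap is in electronic energy serves as the estimate in the zero-point-corrected energy, and eight of ten stay within 0.4 kcal/mol of that; a single barrier is another matter: its median move, 1.6 kcal/mol, is at least twice the gap's, 0.2 kcal/mol; these numbers are on the change of the kind of energy alone, not on how true the harmonic treatment is.

Worked on this pair: a move of 0.1 kcal/mol, within the allowance of 0.4 kcal/mol; and the order stands: the lower barrier is the formyl member's in electronic energy and in the zero-point-corrected energy.

How often such an estimate holds was counted on some computed cases of the class; for further cases it may hold less often.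

Each member's transition state is the exo one; the endo paths are not compared here. Outside that comparison, on the same geometries, the more reliable ωB97M-V/def2-TZVP gives electronic barriers of 11.2 kcal/mol for the formyl member and 13.2 kcal/mol for the nitro member.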